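How high is the barrier of this step, and what margin do I keep for a further step of its kind?

Let us read the drawing together: `CO[B:7](OC)[CH2:2]/[CH:1]=[CH:4]/Cl.FC[CH:9]=[O:8]>>CO[B:7](OC)[O:8][C@@H:9](CF)[C@@H:4](Cl)[CH:1]=[CH2:2]`. B7 bears two methoxy groups and the methylene carbon C2. C2 is joined to C1, and C1 is doubly bonded to C4, which carries a chlorine and a hydrogen. In the other molecule, C9 is doubly bonded to O8 and carries a hydrogen and a fluoromethyl group.

As drawn, from left to right, this step is an allylboration of an aldehyde.

Now take the changes one at a time. C4-C9 forms, joining the chlorine-bearing carbon to the carbonyl carbon. B7-O8 forms, joining boron to the carbonyl oxygen. C2-B7 breaks. C4-C1 drops to a single bond, C1-C2 rises to a double bond, and O8-C9 drops to a single bond. At the saddle point, the reacting atoms form a ring of six atoms, in a boat shape. In the product, `[CH2:2]=[CH:1][C@H:4](Cl)[C@H:9](CF)[O:8][B:7](OC)OC`, C4 bears the chlorine and a vinyl group made of C1 and C2, C9 bears the fluoromethyl group and singly bonded O8, and B7 bears three oxygens.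

Measured from the separated molecules, the two barriers share one level, B3LYP-D3(BJ)/def2-SVP in the gas phase, which also gave geometries and harmonic frequencies; in this class two molecules meet at the saddle point. A barrier with zero-point energy is the electronic barrier plus the change in the energy that vibrations retain at absolute zero. This step's barrier is 5.3 kcal/mol in electronic energy and 7.0 kcal/mol with zero-point energy: a correction of +1.7 kcal/mol. Four in five of 56 counted steps of the class show a correction from +1.4 kcal/mol to +2.4 kcal/mol, median +1.9 kcal/mol; this step's correction lies inside that range. A margin of 0.5 kcal/mol around the electronic barrier plus 1.9 kcal/mol took in at least four in five of these steps: keep it for a further step. Here: 5.3 kcal/mol plus 1.9 kcal/mol makes 7.2 kcal/mol, against 7.0 kcal/mol computed: 0.2 kcal/mol apart, inside the margin. On the same geometries the more reliable ωB97M-V/def2-TZVP gives this step an electronic barrier of 13.0 kcal/mol.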